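What the forecaster could see was the pair of drawn structures, the list of bonds that change, and the level and medium at which the answer was wanted; what stayed hidden was every number of the calculation. The reactant is `CC(=O)O/[CH:3]=[CH:4]/[CH2:5][O:8][C:1]#[N:2]`, a chain in which an acetoxy group sits on C3, the alkene runs from C3 to C4, the methylene carbon C5 carries O8, and O8 carries the cyano carbon C1 with its nitrogen N2. The product is `CC(=O)O[C@@H:3]([CH:4]=[CH2:5])[N:2]=[C:1]=[O:8]`. Reading one against the other, N2-C3 forms and O8-C5 breaks. The drawn double bond moves over from C4-C3, which drops to a single bond, to C5-C4, which rises to a double bond. At the other side of the ring C1-O8 rises to a double bond, and the drawn triple bond between nitrogen and carbon becomes a double one. The six reacting atoms close a ring of six at the transition state, and C3 ends as a stereocentre bearing acetoxy, vinyl and isocyanate groups.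

From this alone the forecaster reasoned that the step is a sigmatropic shift within a six-membered ring. It reasoned that the product side should lie much below the reactant side, since the isocyanate unit was thought to be very stable. The forecaster argued that the acetoxy oxygen on C3 would support positive character growing at that carbon. On the geometry, the forecaster pictured a saddle point at which the carbon-oxygen bond at C5 would already be stretched while the new nitrogen-carbon contact would still be long. The forecaster concluded that a strongly energy-releasing reaction should have a transition state close to the reactant in character, and it reasoned that the barrier would be lowered by the donor on the allyl part.

The geometry of the optimised saddle point comes first. It is a true first-order saddle point with a single imaginary frequency of 238i cm-1. The breaking bond starts from an O8-C5 distance of 1.48 Å at the reactant end of the path, and the structure at the top of the path has an O8-C5 distance of 2.04 Å at the transition state. On this length, the forecast of 2.00 Å for O8-C5 came out 0.04 Å too short, which counts as a hit. The other end of the ring is the contact between the nitrogen and the acetoxy-bearing carbon, for which the calculation finds an N2-C3 distance of 2.50 Å, on the way to an N2-C3 distance of 1.44 Å at the product end of the path. The blind forecast of 2.30 Å for N2-C3 at the transition state came out 0.20 Å too short.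

Lengths alone do not tell how far each bond has changed, and for that a definition is needed: by bond order is meant the Wiberg bond order in the IAO basis, by charge the IAO charge, at B3LYP-D3(BJ)/def2-SVP. The saddle point shows O8-C5 with a bond order of 0.33 at the transition state and N2-C3 with a bond order of 0.14. Expressed as progress, O8-C5 has made 60% of its change in bond order, while N2-C3 has made 14% of its change in bond order. The allyl part in between has C5-C4 with a bond order of 1.44 and C4-C3 with a bond order of 1.47; the cyanate part has C1-O8 with a bond order of 1.50 and N2-C1 with a bond order of 2.42. The motion along the imaginary mode is divided in the same sense: O8-C5 makes up 68% of the stretching of the two forming and breaking bonds in the imaginary mode. As for the course of the whole path, along the path the bonds change in one stage, and along the path N2-C3 lags behind O8-C5. Averaged over both bonds, the two forming and breaking bonds have made 37% of their change in bond order on average at the transition state. Regarding the position of the saddle point along the path, the blind forecast that the transition state would be early holds: the saddle point is early.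

The charges can be followed atom by atom from the reactant end to the top. The receiving carbon goes from C3 with a charge of 0.08 e at the reactant end of the path to C3 with a charge of 0.18 e at the transition state. The nitrogen goes from N2 with a charge of -0.32 e at the reactant end of the path to N2 with a charge of -0.44 e at the transition state, and the departing oxygen from O8 with a charge of -0.30 e at the reactant end of the path to O8 with a charge of -0.40 e at the transition state.

There remain the energies, and their convention has to be fixed beforehand: energies are given in electronic energy at ωB97M-V/def2-TZVP//B3LYP-D3(BJ)/def2-SVP in the gas phase, unless something else is named, and a barrier is counted from the reactant at its lowest located minimum. Across the whole step the computed result is a reaction energy in electronic energy between the separate, relaxed molecules of the two sides at ωB97M-V/def2-TZVP//B3LYP-D3(BJ)/def2-SVP in the gas phase that comes to -28.1 kcal/mol. The climb to the six-membered saddle point is a barrier in electronic energy above the reactant at its lowest located minimum at ωB97M-V/def2-TZVP//B3LYP-D3(BJ)/def2-SVP in the gas phase that comes to 15.0 kcal/mol. Here the blind forecast of 22.0 kcal/mol for the barrier in electronic energy above the reactant at its lowest located minimum at ωB97M-V/def2-TZVP//B3LYP-D3(BJ)/def2-SVP in the gas phase came out 7.0 kcal/mol too high.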